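The step is drawn as `CC[C:2]#[N+:1][CH-:3][C:8](C(F)(F)F)=[O:6]>>CC[c:2]1[n:1][cH:3][c:8](C(F)(F)F)[o:6]1`. On the left, C2 carries the ethyl group and is joined by a triple bond to N1, which bears a formal positive charge. N1 is bonded in turn to C3, a carbon with one hydrogen and a formal negative charge. C3 is attached to C8, and C8 holds both the trifluoromethyl group and a double bond to O6. The chain thus runs from C2 through N1, C3 and C8 to O6, with C2 and O6 as its two ends. On the right both formal charges are gone, and a new bond, C2-O6, closes the chain. The product is a five-membered ring of three carbons, one nitrogen and one oxygen. The ethyl group stays on C2 and the trifluoromethyl group on C8, and both of these carbons are now bonded to O6.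

The step drawn here, read from left to right, is a ring closure of a C-acyl nitrile ylide to an oxazole.

One bond is drawn as forming, and the drawing still leaves several questions open. How high is the barrier to the closure? From which point on the path is that barrier counted? How far does its value move with the level of theory, and how far with a continuum medium?

Unless something else is named, an energy here is an electronic energy at ωB97M-V/def2-TZVP on geometries from B3LYP-D3(BJ)/def2-SVP in the gas phase and a barrier is counted from the reactant at its lowest located minimum. For the ring closure, the calculation finds a barrier that comes to -0.5 kcal/mol above the reactant at its lowest located minimum, in electronic energy at ωB97M-V/def2-TZVP//B3LYP-D3(BJ)/def2-SVP in the gas phase.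

Only one molecule enters the step, so the count involves no pair of partners. The path's own end offers a separate starting point, and there the saddle point has a barrier that comes to -0.5 kcal/mol above the minimum at the reactant end of the path, in electronic energy at ωB97M-V/def2-TZVP//B3LYP-D3(BJ)/def2-SVP in the gas phase.

What becomes of the number when the structures stay and the method changes? Keeping the structures of the saddle point and of the minima on both sides as B3LYP-D3(BJ)/def2-SVP gave them, the barrier in electronic energy above the reactant at its lowest located minimum in the gas phase is 1.3 kcal/mol at B3LYP-D3(BJ)/def2-SVP, 0.4 kcal/mol at M06-2X/6-311+G(d,p), 0.8 kcal/mol at ωB97X-D/def2-TZVP and -0.5 kcal/mol at ωB97M-V/def2-TZVP. Two of these values can then be set beside the level that supplied the geometries. For the first comparison, set against B3LYP-D3(BJ)/def2-SVP, M06-2X/6-311+G(d,p)//B3LYP-D3(BJ)/def2-SVP moves the barrier, counted from the reactant at its lowest located minimum, by 0.9 kcal/mol: the two values count as about the same; both barriers are in electronic energy in the gas phase. For the second, set against B3LYP-D3(BJ)/def2-SVP, ωB97X-D/def2-TZVP//B3LYP-D3(BJ)/def2-SVP moves the barrier, counted from the reactant at its lowest located minimum, by 0.5 kcal/mol: the two values count as about the same; both barriers are in electronic energy in the gas phase.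

Four continuum settings remain, and they come in two pairs. In the first pair, going from the gas phase to a conductor-like polarizable continuum model of acetonitrile at B3LYP-D3(BJ)/def2-SVP, in electronic energy, moves the barrier, counted from the reactant at its lowest located minimum, by 0.7 kcal/mol: the two values count as about the same, and going from the gas phase to the SMD (solvation model based on density) continuum model of acetonitrile at B3LYP-D3(BJ)/def2-SVP, in electronic energy, moves the barrier, counted from the reactant at its lowest located minimum, by 0.7 kcal/mol: the two values count as about the same. In the second pair, going from the gas phase to a conductor-like polarizable continuum model of toluene at B3LYP-D3(BJ)/def2-SVP, in electronic energy, moves the barrier, counted from the reactant at its lowest located minimum, by 0.4 kcal/mol: the two values count as about the same, and going from the gas phase to the SMD (solvation model based on density) continuum model of toluene at B3LYP-D3(BJ)/def2-SVP, in electronic energy, moves the barrier, counted from the reactant at its lowest located minimum, by 0.8 kcal/mol: the two values count as about the same.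

The closure leads to the oxazole. The path ends with a reaction energy that comes to -38.7 kcal/mol between the minima at the two ends of the path, in electronic energy at B3LYP-D3(BJ)/def2-SVP in the gas phase. The calculation also assigns it a reaction energy that comes to -46.6 kcal/mol between the minima at the two ends of the path, in electronic energy at ωB97M-V/def2-TZVP//B3LYP-D3(BJ)/def2-SVP in the gas phase.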